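`O=[C:6]([N:4]=[N+:1]=[N-:2])[C:5]1(c2ccco2)CC1`

A: Start at C6, the carbonyl carbon. It holds the oxygen by a double bond, and its two single bonds go to N4 and to C5. N4 is the near end of an azide chain: N4 is joined to N1, which carries the formal plus charge, and N1 is joined to N2, which carries the formal minus charge.

B: And the other neighbour, C5?

A: C5 is a carbon of a three-membered ring of carbons, and it also bears a furan ring, joined through the ring carbon next to the furan oxygen. C5 has no hydrogen. The other two atoms of the small ring are methylene groups. The reaction as drawn is `O=[C:6]([N:4]=[N+:1]=[N-:2])[C:5]1(c2ccco2)CC1>>[N:2]#[N:1].O=[C:6]=[N:4][C:5]1(c2ccco2)CC1`.

B: Read the bonds off that for me.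

A: Two bonds break and one forms. N4-N1 breaks, and N1 and N2 leave as a nitrogen molecule, with N1-N2 as its triple bond. C5-C6 breaks, and C5-N4 is the new bond, so C5 ends on N4. C6-N4 rises to a double bond, and the oxygen stays on C6.

B: Do the two rings take part?

A: As drawn, both rings appear unchanged on the right, and no bond inside them is on the list of those that change. C5 keeps its furan ring and its two bonds in the small ring. Its fourth partner differs: C6 on the left, N4 on the right.

B: What is the name of the step?

A: As drawn, from left to right, this step is a Curtius rearrangement.

B: Then three things are open. Where on the path does the transition state lie? How high is it? And do the bonds change together or one after the other?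

A: Two conventions go in front of any number. Unless something else is named, an energy here is an electronic energy at B3LYP-D3(BJ)/def2-SVP in the gas phase, and a barrier is counted from the minimum at the reactant end of the path. The charges are IAO charges and the bond orders are of Wiberg's kind, in the IAO basis.

B: Let us walk it from the reactant end, then. Where does the transition state lie, and how do the distances around N4 and C5 stand there?

A: The transition state lies at 22% of the stretch of the path in which the bonds change. In the calculation, at 22% of the stretch of the path in which the bonds change the electronic energy at B3LYP-D3(BJ)/def2-SVP in the gas phase is 38.7 kcal/mol above the minimum at the reactant end of the path, with C5-N4 at 2.18 Å (bond order 0.15), C5-C6 at 1.58 Å (0.78), N4-N1 at 1.77 Å (0.51).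

B: How high is the climb to that structure?

A: The computed path has a barrier in electronic energy above the minimum at the reactant end of the path at B3LYP-D3(BJ)/def2-SVP in the gas phase that comes to 38.7 kcal/mol. Beside it stands a barrier in electronic energy above the minimum at the reactant end of the path at ωB97M-V/def2-TZVP//B3LYP-D3(BJ)/def2-SVP in the gas phase that comes to 31.2 kcal/mol.

B: How far have the bond changes come at that structure?

A: Judged by how far the bond changes have come, the transition state is early. At the transition state, N4-N1 is further along than C5-N4, and at the transition state, C5-C6 is less advanced than N4-N1.

B: And over the whole stretch, do they go together or one after the other?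

A: Along the path the bonds change in one stage. Within that, along the path C5-N4 lags behind N4-N1, and along the path C5-C6 lags behind N4-N1.

B: The carbon that changes partners is the thing to look at next. What do C5-N4 and C5-C6 show further along, with N4-N1 beside them?

A: On the computed path, at 76% of the stretch of the path in which the bonds change the electronic energy at B3LYP-D3(BJ)/def2-SVP in the gas phase is 14.9 kcal/mol below the minimum at the reactant end of the path, with C5-N4 at 1.53 Å (bond order 0.83), C5-C6 at 2.00 Å (0.10), N4-N1 at 2.60 Å (0.01). The point at 76% of that stretch is not the path's end: its energy stands 28.6 kcal/mol above the minimum at the product end of the path. The step has a -43.5 kcal/mol reaction energy in electronic energy between the minima at the two ends of the path at B3LYP-D3(BJ)/def2-SVP in the gas phase. B3LYP-D3(BJ)/def2-SVP puts this step's reaction energy too high: on the same geometries ωB97M-V/def2-TZVP gives -51.9 kcal/mol.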